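What could the forecaster see? It had the drawn structures and the list of bonds that change. It had no energy, no length and no bond order from the calculation. The reaction as drawn is `O=[c:9]1[o:2][n:7][c:8](-[c:5]2ccc(-c3cccnc3)s2)[o:6]1>>O=[C:9]=[O:2].c1cncc(-c2cc[c:5]([N:7]=[C:8]=[O:6])s2)c1`. The step drawn here, read from left to right, is a loss of carbon dioxide from a dioxazolone to an isocyanate (the Lossen type).

What can be read off the drawing? The left side holds a five-membered ring of C9, O2, N7, C8 and O6. C9 carries an exocyclic oxygen, and C8 carries the thiophene ring through its carbon C5. That thiophene bears a pyridine ring at its far side. One bond forms, C5-N7, and three break: C5-C8, N7-O2 and C9-O6. C8-O6 rises to a double bond, and so does O2-C9. C9 departs with O2 and the exocyclic oxygen as carbon dioxide, while C8, N7 and O6 stay on the thiophene as the isocyanate.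

Three things have to be known: how high the climb is, how long the changing bonds are at the transition state, and where that transition state sits between the two ends. The forecaster reasoned that the weak N7-O2 bond would be the leaving link. It reasoned that C5 would shift to N7 as that bond loosened. The forecaster expected the electron-rich thiophene ring to ease the shift and lower the barrier. It also expected the stretching of two bonds at once to cost energy. The forecaster judged that a ring of this type would need real heating to fragment. From both sides the forecaster inferred one figure for the barrier. The forecaster expected N7-O2 to be stretched beyond a normal single bond at the transition state. It expected C5 to stand closer to C8 than to N7 at that point. The forecaster concluded that a stretched leaving bond and a partly advanced shift would make the transition state central.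

How high, then, is the climb? One convention covers the energies: what follows is electronic energy at ωB97M-V/def2-TZVP on geometries from B3LYP-D3(BJ)/def2-SVP in the gas phase, with each barrier counted from the reactant at its lowest located minimum, wherever nothing else is named. The calculation gives a barrier of 44.1 kcal/mol above the reactant at its lowest located minimum, in electronic energy at ωB97M-V/def2-TZVP//B3LYP-D3(BJ)/def2-SVP in the gas phase. The blind forecast of 32.0 kcal/mol for the barrier in electronic energy above the reactant at its lowest located minimum at ωB97M-V/def2-TZVP//B3LYP-D3(BJ)/def2-SVP in the gas phase lies 12.1 kcal/mol under the calculated value.

And how do the two sides of the reaction compare? Here the computed value is a reaction energy of -35.7 kcal/mol between the separate, relaxed molecules of the two sides, in electronic energy at ωB97M-V/def2-TZVP//B3LYP-D3(BJ)/def2-SVP in the gas phase.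

Now the geometry, and the question of what becomes of the ring's nitrogen-oxygen link. The path runs from N7-O2 measuring 1.41 Å at the reactant end of the path to N7-O2 measuring 1.94 Å at the transition state. The forecast of 1.85 Å for N7-O2 is 0.09 Å shorter than the calculated value and counts as a hit.

What about the new bond? For it the calculation pairs C5-N7 measuring 1.37 Å at the product end of the path with C5-N7 measuring 2.11 Å at the transition state. The forecast of 2.15 Å for C5-N7 is 0.04 Å longer than the calculated value and counts as a hit.

Two breaking bonds are still to be looked at. The ring's other opening runs from C9-O6 measuring 1.38 Å at the reactant end of the path to C9-O6 measuring 2.05 Å at the transition state. The bond to the thiophene runs from C5-C8 measuring 1.44 Å at the reactant end of the path to C5-C8 measuring 1.50 Å at the transition state.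

How much of each bond is left at that point? The charges are IAO charges and the bond orders are of Wiberg's kind, in the IAO basis, at B3LYP-D3(BJ)/def2-SVP. Of the three bonds that break, the transition state keeps an N7-O2 bond order of 0.35 at the transition state, a C9-O6 bond order of 0.24 and a C5-C8 bond order of 0.90. Beside them stand a C5-N7 bond order of 0.20, a C8-O6 bond order of 1.47 and an O2-C9 bond order of 1.65.

What do the two ring oxygens carry meanwhile? On O6 the calculation has a charge of -0.30 e on O6 at the reactant end of the path, then a charge of -0.46 e on O6 at the transition state. O2 goes from a charge of -0.21 e on O2 at the reactant end of the path to a charge of -0.31 e on O2 at the transition state.

Bond by bond, how far has each change come? N7-O2 stands at 65% of its change in bond order, and C9-O6 stands at 75% of its change in bond order. C5-N7 stands at 16% of its change in bond order, and C5-C8 stands at 18% of its change in bond order. On average the four forming and breaking bonds stand at 44% of their change in bond order. A single measure of evenness across the bonds is a synchronicity of 0.60 at the transition state. As for the route itself, the path has a single stage.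

Where, then, does the transition state sit between the two ends? The blind forecast that the transition state would be central holds: the transition state is central.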